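Begin with what the drawing puts on the reacting atoms: `C[SiH:5](C)[CH2:7]/[CH:3]=[CH:6]/C(=O)C(F)(F)F>>C[SiH:5](C)[C@H:6](C(=O)C(F)(F)F)[CH:3]=[CH2:7]`. On the left, Si5 carries two methyl groups and one hydrogen, and it is bonded to the methylene carbon C7. C7 is joined to C3, and C3 is double-bonded to C6. C6 carries a carbonyl group, and that carbonyl carbon bears a trifluoromethyl group. Now compare the right side. There Si5 sits on C6, so Si5-C6 forms and Si5-C7 breaks. C7-C3 rises to a double bond, and C3-C6 drops to a single bond. The step drawn here, read from left to right, is a 1,3-silyl shift of an allylsilane.

What do you want to know about this step? How high is its saddle point above the reactant? And is that height one number, or does it move when you change the kind of energy, the level or the medium? You need a convention before you can answer: barriers are counted from the reactant at its lowest located minimum; unless something else is named they are given in electronic energy, in the gas phase, at ωB97M-V/def2-TZVP//B3LYP-D3(BJ)/def2-SVP. On that footing, the calculation places the step at a barrier in electronic energy above the reactant at its lowest located minimum at ωB97M-V/def2-TZVP//B3LYP-D3(BJ)/def2-SVP in the gas phase that comes to 39.3 kcal/mol.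

Now walk through the kinds of energy. Take zero-point energy on board and you have a barrier in electronic energy with zero-point energy above the reactant at its lowest located minimum at ωB97M-V/def2-TZVP//B3LYP-D3(BJ)/def2-SVP in the gas phase that comes to 38.7 kcal/mol. Pass on to enthalpy and you meet a barrier in enthalpy above the reactant at its lowest located minimum at ωB97M-V/def2-TZVP//B3LYP-D3(BJ)/def2-SVP in the gas phase that comes to 38.2 kcal/mol. What about free energy? Here you find a barrier in free energy (harmonic, 1 atm) above the reactant at its lowest located minimum at ωB97M-V/def2-TZVP//B3LYP-D3(BJ)/def2-SVP in the gas phase that comes to 40.9 kcal/mol.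

There is a second way to treat the soft vibrations. The treatment of low modes after Grimme gives each vibration an entropy between that of a harmonic oscillator and that of a free rotor, nearer the rotor the softer the vibration, while zero-point energy and enthalpy stay harmonic. This treatment yields a barrier in free energy (low modes after Grimme, 1 atm) above the reactant at its lowest located minimum at ωB97M-V/def2-TZVP//B3LYP-D3(BJ)/def2-SVP in the gas phase that comes to 39.9 kcal/mol. Next, change the standard state. The harmonic route then gives a barrier in free energy (harmonic, 1 M) above the reactant at its lowest located minimum at ωB97M-V/def2-TZVP//B3LYP-D3(BJ)/def2-SVP in the gas phase that comes to 40.9 kcal/mol. The route after Grimme gives a barrier in free energy (low modes after Grimme, 1 M) above the reactant at its lowest located minimum at ωB97M-V/def2-TZVP//B3LYP-D3(BJ)/def2-SVP in the gas phase that comes to 39.9 kcal/mol.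

What happens if you keep the structures and change the method? Here is the comparison: with the saddle point and the minima on both sides kept as optimised at B3LYP-D3(BJ)/def2-SVP, the barrier in electronic energy above the reactant at its lowest located minimum in the gas phase comes to 39.3 kcal/mol at B3LYP-D3(BJ)/def2-SVP, 37.3 kcal/mol at M06-2X/def2-TZVP, 42.3 kcal/mol at ωB97X-D/def2-SVP and 39.3 kcal/mol at ωB97M-V/def2-TZVP. Set against the geometry's own level, in electronic energy in the gas phase, the change from B3LYP-D3(BJ)/def2-SVP to M06-2X/def2-TZVP//B3LYP-D3(BJ)/def2-SVP lowers the barrier, counted from the reactant at its lowest located minimum, by 2.0 kcal/mol. On the same reckoning, in electronic energy in the gas phase, the change from B3LYP-D3(BJ)/def2-SVP to ωB97X-D/def2-SVP//B3LYP-D3(BJ)/def2-SVP raises the barrier, counted from the reactant at its lowest located minimum, by 3.0 kcal/mol.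

And if you surround the molecule with a continuum? Going from the gas phase to a conductor-like polarizable continuum model of toluene at B3LYP-D3(BJ)/def2-SVP, in electronic energy, lowers the barrier, counted from the reactant at its lowest located minimum, by 1.5 kcal/mol. Going from the gas phase to the SMD (solvation model based on density) continuum model of toluene at B3LYP-D3(BJ)/def2-SVP, in electronic energy, moves the barrier, counted from the reactant at its lowest located minimum, by 0.7 kcal/mol, which counts as about the same. Going from the gas phase to a conductor-like polarizable continuum model of acetonitrile at B3LYP-D3(BJ)/def2-SVP, in electronic energy, lowers the barrier, counted from the reactant at its lowest located minimum, by 3.0 kcal/mol. Going from the gas phase to the SMD (solvation model based on density) continuum model of acetonitrile at B3LYP-D3(BJ)/def2-SVP, in electronic energy, lowers the barrier, counted from the reactant at its lowest located minimum, by 2.4 kcal/mol.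

Where does the step lead? The path has a reaction energy in electronic energy between the minima at the two ends of the path at B3LYP-D3(BJ)/def2-SVP in the gas phase that comes to 3.4 kcal/mol. The step shows a reaction energy in electronic energy between the minima at the two ends of the path at ωB97M-V/def2-TZVP//B3LYP-D3(BJ)/def2-SVP in the gas phase that comes to 2.3 kcal/mol.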